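Question: for the addition of `C[C:7](C)=[N+:6]=[N-:2]` to `[CH2:3]=[C:4](C)OC`, how does the computed barrier differ from one level of theory to another when all structures are kept as optimised?

At the saddle point the reacting atoms form a ring of five: C7, N6 and N2 from the diazo compound, C3 and C4 from the alkene. The labelled reaction is `C[C:7](C)=[N+:6]=[N-:2].CO[C:4](C)=[CH2:3]>>CO[C@:4]1(C)[C:7](C)(C)[N:6]=[N:2][CH2:3]1`. Two bonds form. C7-C4 forms between the carbon that carries two methyl groups and the alkene carbon that carries the methoxy group and a methyl group. N2-C3 forms between the terminal nitrogen and the methylene end. C4-C3 drops to a single bond, and so does C7-N6. The product `CO[C@@]1(C)CN=NC1(C)C` keeps a double bond between the two nitrogen atoms.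

The saddle point and the minima on both sides were optimised at B3LYP-D3(BJ)/def2-SVP in the gas phase; each other level is a single point on those structures. As convention, what follows is electronic energy at B3LYP-D3(BJ)/def2-SVP in the gas phase wherever nothing else is named, with each barrier counted from the separated molecules.

What does leaving the geometry's own level do to the barrier, and by how much? The levels are taken by name: one other functional with its own basis set, then a third functional with two basis sets in turn, then a fourth.

For the step to the second functional, in electronic energy in the gas phase, the change from B3LYP-D3(BJ)/def2-SVP to M06-2X/6-31G(d)//B3LYP-D3(BJ)/def2-SVP moves the barrier, counted from the separated molecules, by 0.8 kcal/mol, which counts as about the same. With the third functional and the basis set of the geometry, in electronic energy in the gas phase, the change from B3LYP-D3(BJ)/def2-SVP to PBE0-D3(BJ)/def2-SVP//B3LYP-D3(BJ)/def2-SVP moves the barrier, counted from the separated molecules, by 0.0 kcal/mol, which counts as about the same. With that functional and its other basis set, in electronic energy in the gas phase, the change from B3LYP-D3(BJ)/def2-SVP to PBE0-D3(BJ)/def2-TZVP//B3LYP-D3(BJ)/def2-SVP raises the barrier, counted from the separated molecules, by 2.3 kcal/mol. For the remaining level, in electronic energy in the gas phase, the change from B3LYP-D3(BJ)/def2-SVP to ωB97X-D/6-311+G(d,p)//B3LYP-D3(BJ)/def2-SVP raises the barrier, counted from the separated molecules, by 3.4 kcal/mol.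

How high, then, is the barrier at each of the five levels? Taken in the same order, on the geometries optimised at B3LYP-D3(BJ)/def2-SVP, the saddle point's and those of the minima on both sides, the barrier in electronic energy above the separated molecules in the gas phase comes to 16.7 kcal/mol at B3LYP-D3(BJ)/def2-SVP, 17.5 kcal/mol at M06-2X/6-31G(d), 16.6 kcal/mol at PBE0-D3(BJ)/def2-SVP, 19.0 kcal/mol at PBE0-D3(BJ)/def2-TZVP and 20.1 kcal/mol at ωB97X-D/6-311+G(d,p).

What is the energy of the ring closure as a whole? The geometry's own level yields a reaction energy in electronic energy between the separate, relaxed molecules of the two sides at B3LYP-D3(BJ)/def2-SVP in the gas phase that comes to -26.4 kcal/mol. The single point with the second functional has a reaction energy in electronic energy between the separate, relaxed molecules of the two sides at M06-2X/6-31G(d)//B3LYP-D3(BJ)/def2-SVP in the gas phase that comes to -37.4 kcal/mol. Next stands a reaction energy in electronic energy between the separate, relaxed molecules of the two sides at PBE0-D3(BJ)/def2-SVP//B3LYP-D3(BJ)/def2-SVP in the gas phase that comes to -34.0 kcal/mol. With the other basis set comes a reaction energy in electronic energy between the separate, relaxed molecules of the two sides at PBE0-D3(BJ)/def2-TZVP//B3LYP-D3(BJ)/def2-SVP in the gas phase that comes to -31.0 kcal/mol. The remaining single point shows a reaction energy in electronic energy between the separate, relaxed molecules of the two sides at ωB97X-D/6-311+G(d,p)//B3LYP-D3(BJ)/def2-SVP in the gas phase that comes to -33.4 kcal/mol.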